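What did the forecaster have in hand? Only the drawn structures, the list of bonds that change, and the question. It had no geometry of the saddle point, no energy, no bond order. Everything else had to be reasoned out.

The structures themselves say this much. Partner A is `N#C[c:2]1[cH:8][cH:5]o[cH:7]1`, which bears C2, C5, C7 and C8, and partner B is `[CH:6]#[C:1]C#N`, which bears C1 and C6. Partner A is a five-membered ring with one oxygen atom; C5 and C7 are the two carbons next to that oxygen, and the cyano group sits on C2, which is bonded to C7. Partner B is an alkyne whose C1 carries a cyano group and whose C6 carries a hydrogen. In the product `N#C[C:2]1=[CH:8][C@H:5]2[CH:6]=[C:1](C#N)[C@@H:7]1O2` the C5-C6 bond forms and the C7-C1 bond forms, so the oxygen ends up as a bridge across a new six-membered ring.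

From this the forecaster reasoned toward two lengths. It thought that the cyano group of the alkyne would leave C6 as the end that accepts electrons more readily. It argued that the cyano group on C2 would drain the neighbouring C7, and that C5 should remain the better donor of the two ring ends. The forecaster concluded that C5-C6 would be the shorter contact at the saddle point and that C7-C1 should be the longer one.

On the barrier, the forecaster reasoned that the ring would be a reluctant four-carbon partner, and that its cyano group should weaken it further as a donor. It expected the cyano group on the alkyne to help, and it expected a penalty for joining two molecules in the gas phase. On the position of the saddle point, the forecaster judged that the energy released would be moderate, so it expected a transition state in the middle of the path.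

What has to be known first is the geometry. How close are C5 and C6 at the saddle point? The optimised structure has C5-C6 measuring 2.01 Å at the transition state; the forecast of 2.15 Å for C5-C6 was 0.14 Å too long, which counts as a hit. And the other pair of atoms? There the same structure shows C7-C1 measuring 2.32 Å. For this contact, the forecast of 2.40 Å for C7-C1 was 0.08 Å too long, which counts as a hit. For reference, the finished bonds appear as C5-C6 measuring 1.55 Å at the product end of the path and C7-C1 measuring 1.56 Å.

A length alone does not tell how far a bond has changed, and for that a measure of bonding is needed. A word on that measure: the bond orders are of Wiberg's kind, in the IAO basis and the charges are IAO charges, at B3LYP-D3(BJ)/def2-SVP. By this measure C5-C6 has covered 48% of the way to its product bond order at the transition state, and C7-C1 has covered 32% of the way to its product bond order. The mean is the number that speaks to the position of the saddle point: on average the two forming bonds stand at 40% of their change in bond order. The blind forecast that the transition state would be central does not hold: the transition state is early.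

Which way does charge move between the two molecules? In the calculation partner A has given up 0.17 e of charge at the transition state. The orbital energies can be asked the same question, and the gap from the HOMO of partner A to the LUMO of partner B at B3LYP-D3(BJ)/def2-SVP, 5.5 eV, is smaller than the gap from the HOMO of partner B to the LUMO of partner A at B3LYP-D3(BJ)/def2-SVP, 7.5 eV.

Now the energies, and a convention is needed before any of them: the level is ωB97X-D/def2-TZVP//B3LYP-D3(BJ)/def2-SVP in the gas phase and the energies are given in free energy (low modes after Grimme, 1 atm), unless something else is named; a barrier is counted from the separated molecules. What does it cost to bend each molecule into shape, and what comes back from their contact? The decomposition answers in electronic energy: the 19.7 kcal/mol of electronic energy to distort partner A, the 15.8 kcal/mol of electronic energy to distort partner B and the electronic interaction energy of -15.4 kcal/mol between them add up to the barrier of 20.1 kcal/mol in electronic energy above the separated molecules at B3LYP-D3(BJ)/def2-SVP in the gas phase.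

How does the product stand against the starting molecules? The computed balance is a 0.2 kcal/mol reaction energy in free energy (low modes after Grimme, 1 atm) between the separate, relaxed molecules of the two sides at ωB97X-D/def2-TZVP//B3LYP-D3(BJ)/def2-SVP in the gas phase.

That leaves the height of the saddle point itself, in the kind of energy that was asked for. The calculation finds a barrier in free energy (low modes after Grimme, 1 atm) above the separated molecules at ωB97X-D/def2-TZVP//B3LYP-D3(BJ)/def2-SVP in the gas phase that comes to 37.2 kcal/mol. Set against this number, the blind forecast of 31.0 kcal/mol for the barrier in free energy (low modes after Grimme, 1 atm) above the separated molecules at ωB97X-D/def2-TZVP//B3LYP-D3(BJ)/def2-SVP in the gas phase was 6.2 kcal/mol too low.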